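Start with the ring of atoms in which the bonds change, and with the reaction as drawn: `O=[N+]([O-])c1cccc(/[CH:7]=[CH:4]/[CH2:2][O:6][CH:8]=[CH2:3])c1>>O=[N+]([O-])c1cccc([C@H:7]([CH2:3][CH:8]=[O:6])[CH:4]=[CH2:2])c1`. The step drawn here, read from left to right, is a Claisen-type [3,3]-sigmatropic rearrangement of an allyl vinyl or allyl aryl ether, sulfide or amine. On the left, go along the chain from the vinyl end. C3 is double-bonded to C8, C8 is joined to O6, O6 to C2 and C2 to C4, and C4 is double-bonded to C7, the carbon that carries the benzene ring with its nitro group. The two ends of that chain, C3 and C7, are both carbons of a double bond. The drawn change is short: C3-C7 forms and O6-C2 breaks. C8-O6 rises to a double bond, the aldehyde of the product. C2-C4 rises to a double bond, the new vinyl group on C7. C3-C8 drops to a single bond, and C4-C7 drops to a single bond. At the saddle point the six atoms C3, C8, O6, C2, C4 and C7 form the ring of the reacting atoms, and they lie roughly as in the boat form of cyclohexane, not as in its chair form.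

The saddle point and the minima on both sides were optimised at B3LYP-D3(BJ)/def2-SVP, and each other level here is a single point on those structures. When I plan a route around a step, I read every barrier with its level beside it. How high is this barrier? How far does the number differ from one level to the next, and what becomes of the reaction energy?

Unless something else is named, barriers are counted from the reactant at its lowest located minimum and given in electronic energy, in the gas phase, at B3LYP-D3(BJ)/def2-SVP. The geometry's own level puts the step at a 32.3 kcal/mol barrier above the reactant at its lowest located minimum, in electronic energy at B3LYP-D3(BJ)/def2-SVP in the gas phase. The step also has a reaction energy of -12.3 kcal/mol between the reactant and the product, each at its lowest located minimum, in electronic energy at B3LYP-D3(BJ)/def2-SVP in the gas phase.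

Two of the other levels keep the name of the geometry's own level and change the basis set. With the first of them, the step has a 30.3 kcal/mol barrier above the reactant at its lowest located minimum, in electronic energy at B3LYP-D3(BJ)/6-31G(d)//B3LYP-D3(BJ)/def2-SVP in the gas phase. Its energy balance comes to a reaction energy of -13.4 kcal/mol between the reactant and the product, each at its lowest located minimum, in electronic energy at B3LYP-D3(BJ)/6-31G(d)//B3LYP-D3(BJ)/def2-SVP in the gas phase. Set against B3LYP-D3(BJ)/def2-SVP, B3LYP-D3(BJ)/6-31G(d)//B3LYP-D3(BJ)/def2-SVP lowers the barrier, counted from the reactant at its lowest located minimum, by 2.0 kcal/mol; both barriers are in electronic energy in the gas phase.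

Now the second basis set. Here the step has a 30.0 kcal/mol barrier above the reactant at its lowest located minimum, in electronic energy at B3LYP-D3(BJ)/def2-TZVP//B3LYP-D3(BJ)/def2-SVP in the gas phase. The balance comes to a reaction energy of -12.0 kcal/mol between the reactant and the product, each at its lowest located minimum, in electronic energy at B3LYP-D3(BJ)/def2-TZVP//B3LYP-D3(BJ)/def2-SVP in the gas phase. Set against B3LYP-D3(BJ)/def2-SVP, B3LYP-D3(BJ)/def2-TZVP//B3LYP-D3(BJ)/def2-SVP lowers the barrier, counted from the reactant at its lowest located minimum, by 2.3 kcal/mol; both barriers are in electronic energy in the gas phase.

That leaves the two levels with other names. The next one gives the step a 34.3 kcal/mol barrier above the reactant at its lowest located minimum, in electronic energy at PBE0-D3(BJ)/def2-TZVP//B3LYP-D3(BJ)/def2-SVP in the gas phase. Its balance is a reaction energy of -12.7 kcal/mol between the reactant and the product, each at its lowest located minimum, in electronic energy at PBE0-D3(BJ)/def2-TZVP//B3LYP-D3(BJ)/def2-SVP in the gas phase. Set against B3LYP-D3(BJ)/def2-SVP, PBE0-D3(BJ)/def2-TZVP//B3LYP-D3(BJ)/def2-SVP raises the barrier, counted from the reactant at its lowest located minimum, by 2.0 kcal/mol; both barriers are in electronic energy in the gas phase.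

The last level gives the step a 39.3 kcal/mol barrier above the reactant at its lowest located minimum, in electronic energy at M06-2X/6-311+G(d,p)//B3LYP-D3(BJ)/def2-SVP in the gas phase. Its balance is a reaction energy of -13.5 kcal/mol between the reactant and the product, each at its lowest located minimum, in electronic energy at M06-2X/6-311+G(d,p)//B3LYP-D3(BJ)/def2-SVP in the gas phase. Set against B3LYP-D3(BJ)/def2-SVP, M06-2X/6-311+G(d,p)//B3LYP-D3(BJ)/def2-SVP raises the barrier, counted from the reactant at its lowest located minimum, by 7.0 kcal/mol; both barriers are in electronic energy in the gas phase.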